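What sits on the reacting atoms? The drawing settles that: `C[C-:7]([CH:9]=[CH2:2])[N+:1](c1ccccc1F)=[CH2:5]>>C[C:7]1=[CH:9][CH2:2][CH2:5][N:1]1c1ccccc1F`. On the left, C7 bears the formal negative charge and a methyl group, and it is bonded to N1 and to the vinyl unit C9-C2. N1 bears the formal positive charge and an aryl ring with a fluorine on the carbon next to the point of attachment. N1 is also double-bonded to C5, a methylene end. C2, at the other end of the vinyl unit, is a methylene end as well. On the right, C5-C2 is a new bond. C7-C9 rises to a double bond. N1-C5 drops to a single bond, and C9-C2 drops to a single bond. The product carries a five-membered ring with one nitrogen in it, and both formal charges are gone.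

As drawn, from left to right, this step is a 1,5-electrocyclisation of a C-vinyl azomethine ylide.

The drawing stops there. How high is the barrier? From which point is it counted? Does the figure move with the level of theory, or with a continuum medium? And where does the step end in energy?

A sceptic asks for the terms of the count first. Unless something else is named, an energy here is an electronic energy at ωB97M-V/def2-TZVP on geometries from B3LYP-D3(BJ)/def2-SVP in the gas phase and a barrier is counted from the reactant at its lowest located minimum. The climb to the saddle point that closes C5-C2 comes out as a 9.6 kcal/mol barrier at ωB97M-V/def2-TZVP//B3LYP-D3(BJ)/def2-SVP in the gas phase, in electronic energy, above the reactant at its lowest located minimum.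

Does the figure depend on where the count starts? The path from the saddle point runs down, on the reactant side, to a minimum of its own. The same saddle point then carries a 5.1 kcal/mol barrier at ωB97M-V/def2-TZVP//B3LYP-D3(BJ)/def2-SVP in the gas phase, in electronic energy, above the minimum at the reactant end of the path.

What happens when the geometries stay put and the level changes? One set of structures, the saddle point and the minima on both sides as optimised at B3LYP-D3(BJ)/def2-SVP, gives a barrier in electronic energy above the reactant at its lowest located minimum in the gas phase of 11.2 kcal/mol at B3LYP-D3(BJ)/def2-SVP, 10.3 kcal/mol at B3LYP/6-31G(d), 11.6 kcal/mol at M06-2X/def2-TZVP, 10.0 kcal/mol at ωB97X-D/6-311+G(d,p) and 9.6 kcal/mol at ωB97M-V/def2-TZVP. Each of these needs checking against the level of the geometries, one at a time. The first check is plain: in electronic energy in the gas phase, the change from B3LYP-D3(BJ)/def2-SVP to B3LYP/6-31G(d)//B3LYP-D3(BJ)/def2-SVP moves the barrier, counted from the reactant at its lowest located minimum, by 0.9 kcal/mol: the two values count as about the same. Next in turn, in electronic energy in the gas phase, the change from B3LYP-D3(BJ)/def2-SVP to M06-2X/def2-TZVP//B3LYP-D3(BJ)/def2-SVP moves the barrier, counted from the reactant at its lowest located minimum, by 0.4 kcal/mol: the two values count as about the same. The remaining check of this kind is the one with diffuse functions in its name, and there in electronic energy in the gas phase, the change from B3LYP-D3(BJ)/def2-SVP to ωB97X-D/6-311+G(d,p)//B3LYP-D3(BJ)/def2-SVP lowers the barrier, counted from the reactant at its lowest located minimum, by 1.2 kcal/mol.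

Does a continuum medium move the count? Four treatments have to be examined, two for each of two solvents. Going from the gas phase to a conductor-like polarizable continuum model of acetonitrile at B3LYP-D3(BJ)/def2-SVP, in electronic energy, moves the barrier, counted from the reactant at its lowest located minimum, by 0.3 kcal/mol: the two values count as about the same. The second treatment of that solvent comes next. Going from the gas phase to the SMD (solvation model based on density) continuum model of acetonitrile at B3LYP-D3(BJ)/def2-SVP, in electronic energy, moves the barrier, counted from the reactant at its lowest located minimum, by 0.1 kcal/mol: the two values count as about the same. Now the other solvent. Going from the gas phase to a conductor-like polarizable continuum model of toluene at B3LYP-D3(BJ)/def2-SVP, in electronic energy, moves the barrier, counted from the reactant at its lowest located minimum, by 0.2 kcal/mol: the two values count as about the same. One treatment remains. Going from the gas phase to the SMD (solvation model based on density) continuum model of toluene at B3LYP-D3(BJ)/def2-SVP, in electronic energy, moves the barrier, counted from the reactant at its lowest located minimum, by 0.1 kcal/mol: the two values count as about the same.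

Where does the ring closure lead? The path shows a reaction energy of -46.3 kcal/mol at B3LYP-D3(BJ)/def2-SVP in the gas phase, in electronic energy, between the minima at the two ends of the path. The closure carries a reaction energy of -51.9 kcal/mol at ωB97M-V/def2-TZVP//B3LYP-D3(BJ)/def2-SVP in the gas phase, in electronic energy, between the minima at the two ends of the path.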